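Which groups sit at the reacting atoms in `C[C@@:3]1(c2ccc([N+](=O)[O-])cc2)[CH2:4][C:2](=O)[O:9]1>>C[C:3](c1ccc([N+](=O)[O-])cc1)=[O:9].O=[C:2]=[CH2:4]`? C3 is a carbon without hydrogen: it bears a methyl group and a phenyl ring with a nitro group in the para position, and it is drawn as a stereocentre. C4 is a methylene group. C2 is the carbonyl carbon of an ester linkage, and O9 is the ring oxygen of that ester, joined to C2 and C3.

The step drawn here, read from left to right, is a [2+2] cycloreversion of a beta-lactone to a ketene and a carbonyl compound.

What is each molecule? The left side is one molecule, the beta-lactone, with a ring of four atoms, three carbons and one oxygen. The right side is two molecules. One is a ketone built around C3 and O9. The other is the ketene, built from C2 and C4, with the carbonyl oxygen still on C2.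

Which bonds are gone? C4-C3 breaks, and O9-C2 breaks. These two bonds are opposite sides of the ring. Each product carries one of the remaining sides: C3 with O9 in the ketone, C2 with C4 in the ketene.

Which bonds are new? No pair of atoms is newly joined on the product side. C3-O9 rises to a double bond, the carbonyl group of the ketone. C4-C2 rises to a double bond, which leaves C2 with two double bonds, one to C4 and one to its oxygen.

What becomes of the stereocentre? In the ketone C3 is no longer a stereocentre.

In this class one molecule becomes two; a reaction energy here is the product side's energy less the reactant side's, taken between the separate, relaxed molecules of the two sides; everything here is at B3LYP-D3(BJ)/def2-SVP in the gas phase, the geometries and harmonic frequencies too. In electronic energy the reaction energy is 26.2 kcal/mol, with zero-point energy 21.3 kcal/mol: this step's correction comes to -4.9 kcal/mol. The correction is a change in zero-point energy, the energy that every vibration keeps even at absolute zero: where one molecule splits, some of its vibrations turn into translation and rotation of the two parts, which takes from the product side's zero-point energy. Over 8,144 computed steps of every class in which one molecule becomes two (up to 24 non-hydrogen atoms), around a median of -3.8 kcal/mol, four in five of the corrections lie from -5.0 kcal/mol to -2.4 kcal/mol; without a class to go by, the estimate is the electronic reaction energy less 3.8 kcal/mol, give or take 1.4 kcal/mol. In this class by itself 167 steps are counted: a median correction of -5.1 kcal/mol, with four in five from -5.8 kcal/mol to -4.6 kcal/mol; this step lies inside that range. On a further step of the class the estimate of the reaction energy with zero-point energy is its electronic reaction energy less 5.1 kcal/mol, give or take 0.7 kcal/mol (how far that range reaches from its median); it is the correction's spread that the margin measures: how accurate the reaction energy is at this level is another matter. On this step, by the count of molecules alone, 26.2 kcal/mol less 3.8 kcal/mol gives 22.4 kcal/mol, 1.1 kcal/mol from the computed 21.3 kcal/mol: inside the count's margin of 1.4 kcal/mol. The class's rule yields 26.2 kcal/mol less 5.1 kcal/mol, that is 21.1 kcal/mol, and leaves 0.2 kcal/mol to the computed 21.3 kcal/mol: inside the class's margin of 0.7 kcal/mol; of the two the class's rule lands nearer.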